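The forecaster saw the structures and nothing of the calculation. It had this drawing of the step: `CC(C)(C1CCCC1)[CH:4]=[O+:6][BH3-:5]>>CC(C)(C1CCCC1)[CH2:4][O:6][BH2:5]`. It also had the bonds that change, the level, the medium and the question, and it worked with no computed number at all.

What does the drawing hold? On the left, B5 is bonded to O6 and carries H5 with two further hydrogens. O6 is drawn with a formal positive charge, B5 with a formal negative charge, and C4-O6 is drawn double. C4 carries a hydrogen and a quaternary carbon, and that carbon bears two methyl groups and a cyclopentyl ring. On the right, the former H5 stands on C4, B5 stays on O6 and the formal charges are gone. So H5-C4 forms, B5-H5 breaks and C4-O6 drops to a single bond.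

The step drawn here, read from left to right, is a hydride shift from boron to carbon in the Lewis adduct of a borane and a carbonyl compound.

What would one reason from that drawing about the barrier? The forecaster reasoned that boron bound to O6 made C4 strongly electrophilic. It pictured H5 positioned over the carbon-oxygen double bond. The forecaster pictured B5, O6, C4 and H5 closed into a constrained ring at the transition state. It judged that a weak boron-hydrogen bond and a polarized carbon-oxygen pi bond would be traded for a strong carbon-hydrogen bond and a strong boron-oxygen bond. The forecaster thought the alkyl groups on the neighbouring carbon would matter only modestly. The forecaster reasoned that a large driving force would pay for the constrained ring. From that balance it guessed a figure for the barrier.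

Where should the transition state come on the path? The forecaster expected an early transition state, since the step should release much energy and H5 should already sit close to C4. It expected B5-H5 to be only modestly stretched and H5-C4 to be still long. It guessed a length for each of the two.

Now the height of the climb. What follows is electronic energy at PBE0-D3(BJ)/def2-TZVP on geometries from B3LYP-D3(BJ)/def2-SVP in the gas phase wherever nothing else is named, with each barrier counted from the minimum at the reactant end of the path. Keeping the structures of the saddle point and of the minima on both sides as B3LYP-D3(BJ)/def2-SVP gave them, the barrier in electronic energy above the minimum at the reactant end of the path in the gas phase is 15.4 kcal/mol at B3LYP-D3(BJ)/def2-SVP, 14.9 kcal/mol at B3LYP-D3(BJ)/6-31G(d), 14.9 kcal/mol at B3LYP-D3(BJ)/def2-TZVP, 14.2 kcal/mol at M06-2X/6-31G(d) and 13.6 kcal/mol at PBE0-D3(BJ)/def2-TZVP. The blind forecast of 9.0 kcal/mol for the barrier in electronic energy above the minimum at the reactant end of the path at PBE0-D3(BJ)/def2-TZVP//B3LYP-D3(BJ)/def2-SVP in the gas phase was 4.6 kcal/mol too low.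

What does a continuum around the molecule do to the barrier? Going from the gas phase to the SMD (solvation model based on density) continuum model of toluene at B3LYP-D3(BJ)/def2-SVP, in electronic energy, raises the barrier, counted from the reactant at its lowest located minimum, by 1.8 kcal/mol. Going from the gas phase to the SMD (solvation model based on density) continuum model of acetonitrile at B3LYP-D3(BJ)/def2-SVP, in electronic energy, raises the barrier, counted from the reactant at its lowest located minimum, by 3.9 kcal/mol.

What separates the two ends of the path? The complete step comes out with a reaction energy of -34.6 kcal/mol in electronic energy between the minima at the two ends of the path at PBE0-D3(BJ)/def2-TZVP//B3LYP-D3(BJ)/def2-SVP in the gas phase. The path runs in one stage.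

What do the two drawn bonds look like along the way? The bond to boron starts as B5-H5 at 1.22 Å at the reactant end of the path. Then the optimised saddle point has B5-H5 at 1.24 Å at the transition state. The forecast of 1.32 Å for B5-H5 was 0.08 Å too long, which counts as a hit.

The bond to carbon ends as H5-C4 at 1.10 Å at the product end of the path. The optimised saddle point has H5-C4 at 2.09 Å at the transition state. The forecast of 1.50 Å for H5-C4 was 0.59 Å too short.

How far has the electronic change come at the saddle point? The charges are IAO charges and the bond orders are of Wiberg's kind, in the IAO basis, at B3LYP-D3(BJ)/def2-SVP. The reactant end carries a charge of 0.28 e on C4 at the reactant end of the path and a charge of -0.26 e on B5. The transition state carries a charge of 0.33 e on C4 at the transition state and a charge of -0.20 e on B5. That structure has H5-C4 with a bond order of 0.06 and B5-H5 with a bond order of 0.87. Beside these stand C4-O6 with a bond order of 1.51 and B5-O6 with a bond order of 0.55.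

Now the share of each change. H5-C4 has made 4% of its change in bond order. B5-H5 has made 10% of its change in bond order. On average the two forming and breaking bonds stand at 7% of their change in bond order. The blind forecast that the transition state would be early holds: this is an early transition state.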